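I begin with what the forecaster had. It could see the structures, the bonds that change, the level and the medium. It could see no number from the calculation. I write the step down.

`CC(C)C[N@H+:3]([C@H](c1ccc(Cl)cc1)c1ccc(-c2cccnc2)cc1)[C@:8](Oc1ccccc1)(OC(C)(C)C)[O-:4].[O:6]=[c:2]1cccc[nH:7]1>>c1ccc(O[C@@:8]([N:3]([C@H](c2ccc(cc2)Cl)c2ccc(cc2)-c2cnccc2)CC(C)C)(OC(C)(C)C)[OH:4])cc1.c1ccc[c:2]([n:7]1)[OH:6]`

As drawn, the step is a proton relay through 2-pyridone that turns a zwitterionic tetrahedral adduct into the neutral one.

I read the drawing slowly. C8 carries four groups: N3, O4, a phenoxy group and a tert-butoxy group. O4 bears the negative formal charge. N3 bears the positive one, and it holds H3, an isobutyl group and a diarylmethyl carbon. The pyridone holds H7 on N7, and O6 is double-bonded to C2. On the product side, O4 carries the former H7 and O6 carries the former H3. N3 and N7 have each lost their hydrogen. So two bonds form, O4-H7 and H3-O6. Two bonds break, N3-H3 and N7-H7. That much is settled by the drawing.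

Now the forecaster's reasoning. The forecaster reasoned that O4 would be extremely basic in the gas phase. It reasoned that the ammonium beside it would be a strong acid. The forecaster expected much energy to be released once those charges were neutralised. That release should outweigh the supposed cost of the pyridine tautomer, which the forecaster mistook for the less favoured one; in the gas phase the hydroxypyridine is slightly more stable than the pyridone. The forecaster concluded that such a strongly downhill relay should be easy. The two lengths came from a picture of the same ring of partners. The forecaster pictured the naked alkoxide at O4 pulling H7 hard, so N7-H7 should be clearly stretched. It reasoned that O6 should become a good acceptor only as the ring gained negative charge. H3 should therefore have moved somewhat less far. The forecaster expected H3-O6 to be long beside a finished hydroxyl bond.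

I have the expectations. I turn to the calculation.

OrbMol v2 (a neural network potential) produced coordinates and energies. Barriers count from the starting minimum, in gas-phase electronic energy; at the reactant end the molecules lie together as a single complex.

How high is the climb? The computation returns a barrier of 7.7 kcal/mol. The blind guess of 3.0 kcal/mol for the barrier lay 4.7 kcal/mol too low. Next comes a 2.0 kcal/mol reaction energy, between the two end minima, the products staying together as one complex. At this level and between these minima, the step is slightly uphill, so the guess of a strongly downhill relay did not hold. A single conformer and arrangement of the partners was followed, and a lower one is not ruled out.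

I commit to the energies and go to the atoms. I take H3 now. N3 holds it, with N3-H3 measuring 1.04 Å at the reactant end. The saddle point is my next picture. N3 there shows N3-H3 of length 1.21 Å at the transition state. On the other side of H3 I find H3-O6 of length 1.30 Å at the transition state. The guess of 1.40 Å for H3-O6 ended up 0.10 Å too long. O6 carries H3 in the last picture, with an H3-O6 length of 0.99 Å at the product end.

Lengths alone leave me unsure how far each bond has changed, so I want bond orders. GFN2-xTB supplied the bond orders, of Wiberg's kind. For H3 I read an N3-H3 bond order of 0.52 at the transition state and an H3-O6 bond order of 0.36. Around C8 and C2 I read a C8-O4 bond order of 1.07, an N3-C8 bond order of 0.86 and an O6-C2 bond order of 1.29.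

Now H7. Its two bonds show an O4-H7 bond order of 0.69 and an N7-H7 bond order of 0.16. O4 holds H7 in the last picture, with an O4-H7 distance of 0.99 Å at the product end of the path. N7 holds it in the opening picture, with an N7-H7 length of 1.04 Å in the path's first minimum. The saddle point remains. On the O4 side I find O4-H7 of length 1.04 Å in the transition state. On the N7 side I find an N7-H7 distance of 1.59 Å at the saddle point. The guess of 1.25 Å for N7-H7 turned out 0.34 Å too short. The potential mimics ωB97M-V in def2-TZVPD. To agree with DFT on like steps, the energy of the saddle point was lowered by three tenths of a kcal/mol. The electronic energies include no zero-point energy, while a hydrogen moves in this step.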